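Two small molecules carrying carbon-nitrogen double bonds meet here: an aldimine bearing a methyl group, and an amidine with a methyl and an amino group on its central carbon.

`[H]/[N:2]=[CH:9]/C.[H]/N=[C:1](\C)[NH2:7]>>[H]/N=[C:1](\C)[NH:2][C@H:9](C)[NH2:7]`

As drawn, N7-C9 forms, C1-N2 forms and C1-N7 breaks, which places the amino group on the former imine carbon. To name the two, partner A is `[H]/[N:2]=[CH:9]/C`, which bears N2 and C9, and partner B is `[H]/N=[C:1](\C)[NH2:7]`, which bears C1 and N7. In the calculation, where the path begins, the two partners lie side by side in one complex.

Atom by atom, the IAO charge, at B3LYP-D3(BJ)/def2-SVP, in e at the reactant end of the path, then at the transition state, then at the product end: C9 0.07, 0.13, 0.12; N2 -0.43, -0.61, -0.33; C1 0.28, 0.31, 0.27; N7 -0.49, -0.28, -0.57.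

N7 is the amino nitrogen of the amidine and N2 is the imine nitrogen next to C9, and N7 is more positive at the transition state than at either end of the path: by 0.21 e than at the reactant end, by 0.29 e than at the product end; N2 is more negative at the transition state than at either end of the path: by 0.18 e than at the reactant end, by 0.28 e than at the product end.

Bond by bond, the Wiberg order (IAO basis, at B3LYP-D3(BJ)/def2-SVP) at the reactant end of the path, the transition state, the product end: N7-C9 0.00, 0.81, 1.02; C1-N2 0.00, 0.48, 1.18; C1-N7 1.16, 0.79, 0.00; C9-N2 1.97, 1.11, 0.97.

N7-C9 ties the amino nitrogen to the imine carbon, C1-N7 is the old link of that nitrogen to the amidine carbon, and of the bonds that form or break, N7-C9, which forms, has come furthest at the transition state, 79% of its change in bond order, and C1-N7, which breaks, least, 32%. Over the bonds that form or break (N7-C9, C1-N2 and C1-N7), and not over those that only change their order, the synchronicity at the transition state comes to 0.72; at 1 all of them would have gone through the same share of their change in bond order. The reacting atoms C1, N2, C9 and N7 form a ring of four atoms at the transition state. Both the imine group and the amidine group have to bend out of their resting shapes, and to reach their shapes at the transition state the two partners need about as much electronic energy at B3LYP-D3(BJ)/def2-SVP in the gas phase: partner A 27.2 kcal/mol, partner B 28.4 kcal/mol. Between the imine and the amidine the optimised structure shows an electronic interaction energy of -5.3 kcal/mol between the two distorted partners at the transition state at B3LYP-D3(BJ)/def2-SVP in the gas phase.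

Added up over the changing bonds that end at one atom, the Wiberg orders at the reactant end of the path, at the transition state and at the product end come to: N7 (N7-C9 and C1-N7): 1.16, 1.60, 1.02, highest at the transition state; N2 (C1-N2 and C9-N2): 1.97, 1.59, 2.15, lowest at the transition state. Highest at the transition state, by 0.10 or more against both ends, in 97, neither highest nor lowest by that much in 2, lowest in 1: that is how the sum of the orders of an atom's changing bonds stands in every 100 labelled nitrogen and oxygen atoms, in the steps computed for this set as this one was, that have two or more such bonds and are more positive at the transition state than at either end of the path; N7 is among the 97 with the highest sum at the transition state.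

For this swap of the amino group from the amidine carbon to the imine carbon the calculation gives a 51.8 kcal/mol barrier in electronic energy above the separated molecules at ωB97M-V/def2-TZVP//B3LYP-D3(BJ)/def2-SVP in the gas phase.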